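`CC(C)(c1ccccc1F)[C:1]#[CH:9].Cl[B:5](Cl)[Cl:7]`

C1 is the internal carbon of a terminal alkyne, and it carries a quaternary carbon bearing two methyl groups and an ortho-fluorophenyl ring. C9, the other alkyne carbon, carries hydrogen. B5 is the boron of boron trichloride, with three chlorine atoms on it, one of them Cl7. The reaction as drawn is `CC(C)(c1ccccc1F)[C:1]#[CH:9].Cl[B:5](Cl)[Cl:7]>>CC(C)(c1ccccc1F)/[C:1](=[CH:9]/[Cl:7])[B:5](Cl)Cl`. C1-B5 forms, C9-Cl7 forms, B5-Cl7 breaks and C1-C9 drops to a double bond, while B5 keeps two chlorine atoms. As drawn, from left to right, this step is a haloboration of an alkyne, boron and the halogen adding to one side over four centres.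

From these structures the forecaster reasoned that the empty orbital on boron should engage the alkyne readily. The quaternary carbon next to C1 should stand in the way of boron and add to the barrier. The forecaster reasoned that the two new sigma bonds should outweigh the lost pi bond and the lost boron-chlorine bond. The step should release energy, but the strength of that boron-chlorine bond should limit the release.

Any height quoted for this saddle point needs a stated convention. Here, the level is ωB97M-V/def2-TZVP//B3LYP-D3(BJ)/def2-SVP in the gas phase and the energies are given in electronic energy, unless something else is named; a barrier is counted from the separated molecules. The calculation finds a barrier in electronic energy above the separated molecules at ωB97M-V/def2-TZVP//B3LYP-D3(BJ)/def2-SVP in the gas phase that comes to 17.9 kcal/mol. The blind forecast of 18.0 kcal/mol for the barrier in electronic energy above the separated molecules at ωB97M-V/def2-TZVP//B3LYP-D3(BJ)/def2-SVP in the gas phase lies 0.1 kcal/mol over the calculated value and counts as a hit.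

A second starting point is the complex of the two partners, the minimum at the reactant end of the path. The same saddle point then carries a barrier in electronic energy above the complex of the two partners at ωB97M-V/def2-TZVP//B3LYP-D3(BJ)/def2-SVP in the gas phase that comes to 22.6 kcal/mol. The two zeros can also be compared at the level that supplied the geometries. Counted from the complex of the two partners the barrier in electronic energy at B3LYP-D3(BJ)/def2-SVP in the gas phase is 7.1 kcal/mol higher than counted from the separated molecules. Keep basis-set superposition in mind: with a double-zeta basis, partners that sit close use each other's basis functions, so the complex and the saddle point both come out a few kcal/mol too low relative to the separated molecules.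

The other thing to vary is the method, with the structures held fixed. Keeping the structures of the saddle point and of the minima on both sides as B3LYP-D3(BJ)/def2-SVP gave them, the barrier in electronic energy above the separated molecules in the gas phase is 13.1 kcal/mol at B3LYP-D3(BJ)/def2-SVP, 12.7 kcal/mol at B3LYP-D3(BJ)/6-31G(d), 10.6 kcal/mol at PBE0-D3(BJ)/def2-SVP, 15.9 kcal/mol at ωB97X-D/def2-SVP and 17.9 kcal/mol at ωB97M-V/def2-TZVP. Keeping the functional and changing the basis set, in electronic energy in the gas phase, the change from B3LYP-D3(BJ)/def2-SVP to B3LYP-D3(BJ)/6-31G(d)//B3LYP-D3(BJ)/def2-SVP moves the barrier, counted from the separated molecules, by 0.4 kcal/mol, which counts as about the same. Another functional comes next: in electronic energy in the gas phase, the change from B3LYP-D3(BJ)/def2-SVP to PBE0-D3(BJ)/def2-SVP//B3LYP-D3(BJ)/def2-SVP lowers the barrier, counted from the separated molecules, by 2.5 kcal/mol. For the remaining functional on the same basis set, in electronic energy in the gas phase, the change from B3LYP-D3(BJ)/def2-SVP to ωB97X-D/def2-SVP//B3LYP-D3(BJ)/def2-SVP raises the barrier, counted from the separated molecules, by 2.8 kcal/mol.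

What remains is where the step leads. The whole step has a -15.5 kcal/mol reaction energy in electronic energy between the separate, relaxed molecules of the two sides at ωB97M-V/def2-TZVP//B3LYP-D3(BJ)/def2-SVP in the gas phase. The blind forecast of -22.0 kcal/mol for the reaction energy in electronic energy between the separate, relaxed molecules of the two sides at ωB97M-V/def2-TZVP//B3LYP-D3(BJ)/def2-SVP in the gas phase lies 6.5 kcal/mol under the calculated value. The path itself has a -10.8 kcal/mol reaction energy in electronic energy between the minima at the two ends of the path at ωB97M-V/def2-TZVP//B3LYP-D3(BJ)/def2-SVP in the gas phase. That same path carries a -12.3 kcal/mol reaction energy in electronic energy between the minima at the two ends of the path at B3LYP-D3(BJ)/def2-SVP in the gas phase.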